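`[BH3-:1][NH3+:3].C[C@H](c1ccc(Br)cc1)[CH:4]=[O:5]>>[BH2:1][NH2:3].C[C@H](c1ccc(Br)cc1)[CH2:4][OH:5]`

`[BH3-:1][NH3+:3].C[C@@H](Br)[CH:4]=[O:5]>>[BH2:1][NH2:3].C[C@@H](Br)[CH2:4][OH:5]`

The two reactions shown share their class: either one, taken from left to right as drawn, is a transfer of two hydrogens from an amine borane to a carbonyl group.

The 4-bromophenyl member and the bromo member both start from the same amine borane, with B1 joined to N3, H1 on B1 and H3 on N3, and both hand its two hydrogens to the carbonyl group of an aldehyde, C4 double-bonded to O5. So the left-hand side of each reaction holds the amine borane and an aldehyde. The right-hand side of each holds a boron-nitrogen compound, with the formal charges on B1 and N3 gone, and a primary alcohol made from the aldehyde. The right-hand side has two bonds that the left-hand side lacks: H1-C4 forms and H3-O5 forms. Two bonds of the left-hand side are gone: B1-H1 breaks and H3-N3 breaks. C4-O5 drops to a single bond. The one group that is changed is a 4-bromophenyl group in the 4-bromophenyl member and a bromine atom in the bromo member. On both sides of each reaction it stands on the carbon next to C4, which also bears a methyl group. That places it next to an atom whose bonds change, and on no such atom itself.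

A reaction energy is, for both members, the difference between the separate, relaxed molecules of the two sides, left-hand side subtracted from right-hand side; the same structures, those optimised at B3LYP-D3(BJ)/def2-SVP, are used at both levels; reaction energies are ranked with their signs, the more negative being the lower, and not ranked at 1.0 kcal/mol or less apart; only the level changes; the reaction energies stay electronic and in the gas phase.

The reaction energies at B3LYP/def2-SVP are -21.9 kcal/mol (the 4-bromophenyl member) and -24.8 kcal/mol (the bromo member); the two differ by 2.9 kcal/mol, with the bromo member the lower.

For the reaction energy at B3LYP-D3(BJ)/def2-SVP the calculation returns -22.6 kcal/mol for the 4-bromophenyl member and -25.2 kcal/mol for the bromo member; the difference comes to 2.6 kcal/mol, and the lower value belongs to the bromo member.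

The difference, the bromo member's reaction energy less the 4-bromophenyl member's, is itself a reaction energy: that of a formal exchange, the bromo member's reaction run forwards and the 4-bromophenyl member's run backwards.

The 4-bromophenyl member's reaction energy shifts by -0.7 kcal/mol between B3LYP/def2-SVP and B3LYP-D3(BJ)/def2-SVP; the bromo member's shifts by -0.4 kcal/mol; the difference was -2.9 kcal/mol and becomes -2.6 kcal/mol: a change of 0.3 kcal/mol.

Within the class (275 counted pairs from 255 reactions), the median sizes are 0.5 kcal/mol for the shift of a reaction energy and 0.3 kcal/mol for the change of a difference; in eight pairs out of ten the change stays at 0.6 kcal/mol or less; ranking is possible at B3LYP/def2-SVP for 204 pairs: at B3LYP-D3(BJ)/def2-SVP the ranking comes out the same in 189, opposite in none, too close to call in 15; the pairs counted for the class include this pair.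

Looking ahead to the next pair of this class, no correction is applied: the difference at B3LYP/def2-SVP is taken over at B3LYP-D3(BJ)/def2-SVP, and eight times out of ten that misses by 0.6 kcal/mol or less; of the 204 ranked pairs the ranking survives in 189; one reaction energy alone shifts by 0.5 kcal/mol in the median, more than the 0.3 kcal/mol of a difference but short of double; what is measured is the change of level, not the error of either level.

The rule, applied to this pair, misses by 0.3 kcal/mol, within the 0.6 kcal/mol allowed; at B3LYP/def2-SVP as at B3LYP-D3(BJ)/def2-SVP, the lower reaction energy belongs to the bromo member.

How often such an estimate holds was counted on some computed cases of the class; for further cases it may hold less often.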